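I start with what is drawn. The benzyl member is `[CH:1]1=[CH:9][C@H:5](Cc2ccccc2)[CH2:8]1` and the 3-chlorophenyl member is `Clc1cccc([C@H:5]2[CH:9]=[CH:1][CH2:8]2)c1`. Each is a four-membered ring holding one double bond. That double bond joins C9 and C1. C8 is a ring methylene. C5 carries the group that varies, and its ring neighbours are C9 and C8. I commit to the bond changes now. C5-C8 breaks. C5-C9 rises to a double bond. C1-C8 rises to a double bond. C9-C1 drops to a single bond. The ring opens to a diene. The varied group stands on an atom that loses a bond. In the 3-chlorophenyl member the aryl ring is bonded straight to C5, with the chlorine in the meta position. In the benzyl member a saturated methylene stands between the phenyl ring and C5. That is the one change.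

What would that change do? The forecaster reasoned that a directly bound aryl ring could overlap with the p orbital emerging on C5 as the ring opens. It reasoned that the methylene of the benzyl group would block that overlap. The forecaster judged that the benzyl group would act like a plain alkyl group. It thought the meta chlorine would matter only mildly. The forecaster expected the 3-chlorophenyl member to have the lower barrier. It guessed the size of the gap as well.

Energies are given in electronic energy at ωB97M-V/def2-TZVP//B3LYP-D3(BJ)/def2-SVP in the gas phase, unless something else is named, and a barrier is counted from the reactant at its lowest located minimum. The blind forecast that the 3-chlorophenyl member would have the lower barrier holds: the barrier in electronic energy above the reactant at its lowest located minimum at ωB97M-V/def2-TZVP//B3LYP-D3(BJ)/def2-SVP in the gas phase for the benzyl member, 35.7 kcal/mol, is higher than that for the 3-chlorophenyl member, 31.5 kcal/mol. As for the size of the gap, the blind forecast of 3.0 kcal/mol for the gap by which the 3-chlorophenyl member would lie below the other, both barriers taken in electronic energy above the reactant at its lowest located minimum at ωB97M-V/def2-TZVP//B3LYP-D3(BJ)/def2-SVP in the gas phase, came out 1.2 kcal/mol too small, which counts as a hit. For the pair, the barrier in electronic energy above the reactant at its lowest located minimum at ωB97M-V/def2-TZVP//B3LYP-D3(BJ)/def2-SVP in the gas phase of the 3-chlorophenyl member lies 4.2 kcal/mol below that of the benzyl member.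

Now I look at each transition state. The group sits on C5. The bond to ask about is C5-C8. By bond order is meant the Wiberg bond order in the IAO basis, at B3LYP-D3(BJ)/def2-SVP. How far has this bond come? The share of its change in bond order that C5-C8 has made at the transition state of the benzyl member, 43%, and that at the transition state of the 3-chlorophenyl member, 45%, are about the same. And the position of the saddle point on the path? The transition state is central in both members.

Where does the step end? Both members end in a diene, `C=C/C=C/Cc1ccccc1` and `C=C/C=C/c1cccc(Cl)c1`. The reaction energy in electronic energy between the separate, relaxed molecules of the two sides at ωB97M-V/def2-TZVP//B3LYP-D3(BJ)/def2-SVP in the gas phase for the benzyl member, -9.8 kcal/mol, is higher than that for the 3-chlorophenyl member, -11.6 kcal/mol.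

One more pair of barriers remains. The barrier in electronic energy above the reactant at its lowest located minimum at B3LYP-D3(BJ)/def2-SVP in the gas phase for the benzyl member, 33.4 kcal/mol, is higher than that for the 3-chlorophenyl member, 27.6 kcal/mol.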